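Start with what the drawings allow. In `N[C:3](O)=[O:5]` the carbon C3 carries an amino group, a hydroxyl group and the doubly bonded oxygen O5. In `N=[C:1]=[O:4]` the carbon C1 sits between an imino nitrogen and the oxygen O4, with a double bond drawn to each. The product `N=[C:1]1[O:4][C:3](N)(O)[O:5]1` is a ring of four atoms in which carbon and oxygen alternate. C3 keeps its amino and hydroxyl groups, and C1 keeps its double bond to nitrogen outside the ring.

Which bonds must change to get there? C3-O4 forms and O5-C1 forms. C3-O5 drops to a single bond, and C1-O4 drops to a single bond. The whole change is written as `N[C:3](O)=[O:5].N=[C:1]=[O:4]>>N=[C:1]1[O:4][C:3](N)(O)[O:5]1`. At the saddle point the reacting atoms make a ring of four atoms.

A drawing says nothing about timing or cost, and a sceptic wants both. How far apart do the atoms of the two new bonds stand along the way? Do the two new bonds close side by side, or one after the other? Where on the path does the energy peak, and how high is that peak?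

Two conventions have to be fixed, or the numbers mean nothing. On the bonding side, bond orders are Wiberg bond orders in the IAO basis and charges are IAO charges. On the energy side, what follows is electronic energy at B3LYP-D3(BJ)/def2-SVP in the gas phase wherever nothing else is named, with each barrier counted from the complex of the two partners.

Now walk from the reactant end. The thing to look at is the pair of contacts between the two molecules, each with its length and its bond order. The optimised path shows that at 25% of the stretch of the path in which the bonds change the electronic energy at B3LYP-D3(BJ)/def2-SVP in the gas phase is 34.1 kcal/mol above the complex of the two partners, with C3-O4 at 2.25 Å (bond order 0.03), O5-C1 at 1.85 Å (0.25).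

That is one position only. What has to be known next is the place of the energy maximum. Followed onward, the transition state lies at 61% of the stretch of the path in which the bonds change. How does that place rate when it is weighed by the bonds themselves? Here judged by how far the bond changes have come, the transition state is central.

The cost comes next. The top of the path corresponds to a barrier in electronic energy above the complex of the two partners at B3LYP-D3(BJ)/def2-SVP in the gas phase that comes to 51.7 kcal/mol. Does a second treatment of the same geometries move this figure? It gives a barrier in electronic energy above the complex of the two partners at ωB97M-V/def2-TZVP//B3LYP-D3(BJ)/def2-SVP in the gas phase that comes to 48.5 kcal/mol.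

Beyond the top, the same two contacts are the thing to inspect again, now near the product end. The calculation finds that at 95% of the stretch of the path in which the bonds change the electronic energy at B3LYP-D3(BJ)/def2-SVP in the gas phase is 44.0 kcal/mol above the complex of the two partners, with C3-O4 at 1.60 Å (bond order 0.69), O5-C1 at 1.39 Å (0.94).

The question of sequence is still open, and it needs a statement about the whole path. Is there any pause between the two closures? In the calculation, the path has a single stage. As for the sequence within it, along the path C3-O4 lags behind O5-C1.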